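In `CC(=O)N1[CH2:1][CH:4]=[C:9](c2ccco2)[CH2:8]1>>CC(=O)n1[cH:1][cH:4][c:9](-c2ccco2)[cH:8]1.[H][H]`, the bonds at stake are these: H1-H8 forms, H1-C1 breaks and C8-H8 breaks. As drawn, from left to right, this step is a loss of dihydrogen from a five-membered ring (a 1,4-elimination across the ring). The ring nitrogen carries the acetyl group, C9 carries the furan ring, and C1 and C8 are the two ring carbons bonded to that nitrogen, each with two hydrogens as drawn. H1 leaves C1 and H8 leaves C8, and these two hydrogens end up bonded to each other as dihydrogen. Within the ring, C1-C4 and C9-C8 gain double-bond character, and C4-C9 drops to a single bond.

Three questions stand open. How high is the saddle point that connects these structures? How far does that height move from one kind of energy to the next? And from which minimum does the count begin?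

Unless the sentence names something else, read every energy as electronic energy at ωB97M-V/def2-TZVP on geometries from B3LYP-D3(BJ)/def2-SVP in the gas phase and every barrier as measured from the reactant at its lowest located minimum. For the bare electronic energy, the step has a barrier of 61.7 kcal/mol at ωB97M-V/def2-TZVP//B3LYP-D3(BJ)/def2-SVP in the gas phase, in electronic energy, above the reactant at its lowest located minimum. Zero-point energy is the next term to include, and the step then has a barrier of 56.6 kcal/mol at ωB97M-V/def2-TZVP//B3LYP-D3(BJ)/def2-SVP in the gas phase, in electronic energy with zero-point energy, above the reactant at its lowest located minimum. The barrier, counted from the reactant at its lowest located minimum, falls by 5.1 kcal/mol when electronic energy with zero-point energy takes the place of electronic energy at B3LYP-D3(BJ)/def2-SVP in the gas phase. Passing to enthalpy, the calculation arrives at a barrier of 56.2 kcal/mol at ωB97M-V/def2-TZVP//B3LYP-D3(BJ)/def2-SVP in the gas phase, in enthalpy, above the reactant at its lowest located minimum. The barrier, counted from the reactant at its lowest located minimum, falls by 5.5 kcal/mol when enthalpy takes the place of electronic energy at B3LYP-D3(BJ)/def2-SVP in the gas phase. Free energy in its harmonic form gives a barrier of 57.0 kcal/mol at ωB97M-V/def2-TZVP//B3LYP-D3(BJ)/def2-SVP in the gas phase, in free energy (harmonic, 1 atm), above the reactant at its lowest located minimum. The barrier, counted from the reactant at its lowest located minimum, falls by 4.7 kcal/mol when free energy (harmonic, 1 atm) takes the place of electronic energy at B3LYP-D3(BJ)/def2-SVP in the gas phase. With the low modes treated after Grimme, the free energy comes out as a barrier of 57.0 kcal/mol at ωB97M-V/def2-TZVP//B3LYP-D3(BJ)/def2-SVP in the gas phase, in free energy (low modes after Grimme, 1 atm), above the reactant at its lowest located minimum. For a dissolved species, the standard state of a free energy is the reference concentration at which that free energy is quoted. Free energy referred to such a concentration appears as a barrier of 57.0 kcal/mol at ωB97M-V/def2-TZVP//B3LYP-D3(BJ)/def2-SVP in the gas phase, in free energy (harmonic, 1 M), above the reactant at its lowest located minimum. Low modes after Grimme, on that same reference, give a barrier of 57.0 kcal/mol at ωB97M-V/def2-TZVP//B3LYP-D3(BJ)/def2-SVP in the gas phase, in free energy (low modes after Grimme, 1 M), above the reactant at its lowest located minimum.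

From where is the barrier counted? One molecule enters this step, so no complex of two partners arises. The path has a minimum at its reactant end, a starting point of its own, and from there the climb amounts to a barrier of 60.5 kcal/mol at ωB97M-V/def2-TZVP//B3LYP-D3(BJ)/def2-SVP in the gas phase, in electronic energy, above the minimum at the reactant end of the path.

The step ends with a reaction energy of 14.4 kcal/mol at B3LYP-D3(BJ)/def2-SVP in the gas phase, in electronic energy, between the minima at the two ends of the path. The calculation reports a reaction energy of 15.5 kcal/mol at ωB97M-V/def2-TZVP//B3LYP-D3(BJ)/def2-SVP in the gas phase, in electronic energy, between the minima at the two ends of the path.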